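What has to be known before any barrier is trusted? Start with what is drawn. In `CC[C@@H]1[C@H:7]2[N:6]=[N:4][C@:9](C)([N:5]=[N:1]2)[C@@H]1C=O`, two carbons, C9 and C7, are joined by three bridges: N4 and N6, N1 and N5, and the two ring carbons bearing the formyl and ethyl groups. C9 carries a methyl group and is bonded to the carbon with the formyl group. C7 carries a hydrogen and is bonded to the carbon with the ethyl group. C9-N5 breaks and N1-C7 breaks, and N1 and N5 leave as the nitrogen molecule `N#N`. C9-N4 rises to a double bond, C7-N6 rises to a double bond, N1-N5 rises to a triple bond, and N6-N4 drops to a single bond. The organic product `CC[C@@H]1C=NN=C(C)[C@@H]1C=O` is a six-membered ring.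

How high is the pass on the way there? And is "the barrier" a single number at all? A sceptic first asks which energy is meant, and from where it is counted. Energies are given in electronic energy at ωB97M-V/def2-TZVP//B3LYP-D3(BJ)/def2-SVP in the gas phase, unless something else is named, and a barrier is counted from the reactant at its lowest located minimum. For this loss of nitrogen, the calculation arrives at a barrier in electronic energy above the reactant at its lowest located minimum at ωB97M-V/def2-TZVP//B3LYP-D3(BJ)/def2-SVP in the gas phase that comes to 14.2 kcal/mol.

A bare electronic energy treats the nuclei as motionless. What changes once they vibrate? Going from electronic energy to electronic energy with zero-point energy at B3LYP-D3(BJ)/def2-SVP in the gas phase lowers the barrier, counted from the reactant at its lowest located minimum, by 1.8 kcal/mol. The saddle point then stands at a barrier in electronic energy with zero-point energy above the reactant at its lowest located minimum at ωB97M-V/def2-TZVP//B3LYP-D3(BJ)/def2-SVP in the gas phase that comes to 12.4 kcal/mol.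

Is enthalpy a different matter? Going from electronic energy to enthalpy at B3LYP-D3(BJ)/def2-SVP in the gas phase lowers the barrier, counted from the reactant at its lowest located minimum, by 1.6 kcal/mol. That leaves a barrier in enthalpy above the reactant at its lowest located minimum at ωB97M-V/def2-TZVP//B3LYP-D3(BJ)/def2-SVP in the gas phase that comes to 12.6 kcal/mol.

What of the free energy? The free energy of activation is the difference in free energy between the saddle point and the reactant. Going from electronic energy to free energy (harmonic, 1 atm) at B3LYP-D3(BJ)/def2-SVP in the gas phase lowers the barrier, counted from the reactant at its lowest located minimum, by 1.8 kcal/mol. The computed figure is a barrier in free energy (harmonic, 1 atm) above the reactant at its lowest located minimum at ωB97M-V/def2-TZVP//B3LYP-D3(BJ)/def2-SVP in the gas phase that comes to 12.4 kcal/mol.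

Does the standard state matter? Going from electronic energy to free energy (harmonic, 1 M) at B3LYP-D3(BJ)/def2-SVP in the gas phase lowers the barrier, counted from the reactant at its lowest located minimum, by 1.8 kcal/mol. This treatment yields a barrier in free energy (harmonic, 1 M) above the reactant at its lowest located minimum at ωB97M-V/def2-TZVP//B3LYP-D3(BJ)/def2-SVP in the gas phase that comes to 12.4 kcal/mol.

And the low modes? Going from electronic energy to free energy (low modes after Grimme, 1 atm) at B3LYP-D3(BJ)/def2-SVP in the gas phase lowers the barrier, counted from the reactant at its lowest located minimum, by 2.0 kcal/mol. Here the figure is a barrier in free energy (low modes after Grimme, 1 atm) above the reactant at its lowest located minimum at ωB97M-V/def2-TZVP//B3LYP-D3(BJ)/def2-SVP in the gas phase that comes to 12.3 kcal/mol.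

One combination is still open, the low-mode treatment at the other standard state. Going from electronic energy to free energy (low modes after Grimme, 1 M) at B3LYP-D3(BJ)/def2-SVP in the gas phase lowers the barrier, counted from the reactant at its lowest located minimum, by 2.0 kcal/mol. The calculation ends at a barrier in free energy (low modes after Grimme, 1 M) above the reactant at its lowest located minimum at ωB97M-V/def2-TZVP//B3LYP-D3(BJ)/def2-SVP in the gas phase that comes to 12.3 kcal/mol.

The starting point still needs checking. This reaction has one reactant. Does the count depend on which minimum is taken? Returning to electronic energy, the path has a minimum of its own at its reactant end. On that count the saddle point carries a barrier in electronic energy above the minimum at the reactant end of the path at ωB97M-V/def2-TZVP//B3LYP-D3(BJ)/def2-SVP in the gas phase that comes to 13.9 kcal/mol.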